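In `C[C:3]1=[CH:4][C:5](=O)[C@@:2]1(C)c1cccnc1>>C/[C:3]([CH:4]=[C:5]=O)=[C:2](\C)c1cccnc1`, C5-C2 is the one bond that has to be broken, and no pair of separate atoms has to be joined. As drawn, from left to right, this step is an electrocyclic ring opening of a cyclobutenone to a vinylketene. The reactant and the product are isomers: the step has a single reactant and a single product, and each side of the arrow holds the same atoms.

The four ring atoms of the cyclobutenone are C2, C3, C4 and C5. C3 and C4 carry the double bond of the ring; C3 also bears a methyl group, and C4 bears one hydrogen. C5 is the carbonyl carbon, joined in the ring to C4 and C2. C2 is the saturated ring atom and the stereocentre of the reactant. It has no hydrogen: beyond its ring neighbours C3 and C5, it bears a methyl group and a pyridine ring. That pyridine ring is attached through a carbon separated from the ring nitrogen by one carbon atom.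

C5-C2 breaks, and the four-membered ring opens. C5-C4 rises to a double bond, C3-C2 rises to a double bond, and C4-C3 drops to a single bond. The carbon-oxygen double bond at C5 is drawn on both sides of the arrow, and the pyridine ring lies outside the set of changing bonds.

What is new in the product is an open chain with a ketene unit: C5 now bears C4 and the oxygen through two cumulated double bonds. C2 is no longer a stereocentre, and it is now doubly bonded to C3. Barriers from the minimum at the reactant end of the path, in electronic energy, in the gas phase, on geometries optimised at B3LYP-D3(BJ)/def2-SVP. This step's barrier is 28.7 kcal/mol at M06-2X/def2-TZVP and 30.0 kcal/mol at ωB97M-V/def2-TZVP: it moves by +1.3 kcal/mol. In its class, 91 steps computed alike, the same change comes to +0.9 kcal/mol in the median and to between +0.6 kcal/mol and +1.5 kcal/mol in eight of ten: this step lies inside that span. For a next step of this class computed alike: add the class's median to the barrier at M06-2X/def2-TZVP and allow for 0.6 kcal/mol: so near the sum came to the barrier at ωB97M-V/def2-TZVP in eight of ten or more of these steps. This step's own sum, 29.6 kcal/mol, misses its barrier at ωB97M-V/def2-TZVP by 0.4 kcal/mol: within the allowance.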